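The bonds to make and to break, named by their atom labels, all come out of this drawing: `COC(=O)[N-:7][N+:1](C)=[CH2:5].Cl[C:6]#[CH:3]>>COC(=O)[N:7]1[N:1](C)[CH2:5][CH:3]=[C:6]1Cl`. As drawn, from left to right, this step is a 1,3-dipolar cycloaddition of an azomethine imine to an alkyne.

Two bonds form, C5-C3 and N7-C6. No bond breaks outright, and no atom leaves either partner. C5-N1 drops to a single bond, and C3-C6, the triple bond of the alkyne, drops to a double bond. On the left stands the azomethine imine, a neutral molecule drawn with two formal charges: N7 carries the minus, N1 the plus, and these two nitrogens are bonded to each other. C5 is a methylene end with two hydrogens, double-bonded to N1. N1 also bears a methyl group, and N7 bears a methoxycarbonyl group. The partner is chloroacetylene: C6 carries the chlorine and C3 carries the one hydrogen. On the right stands one neutral molecule with no formal charges, a ring of five atoms, two nitrogens and three carbons. Its one carbon-carbon double bond has the chlorine at one end and a hydrogen at the other. The ring nitrogen with the methoxycarbonyl group is bonded to the chlorine-bearing carbon, and the ring nitrogen with the methyl group to the methylene carbon.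

The energies are electronic, in the gas phase; one set of geometries, optimised at B3LYP-D3(BJ)/def2-SVP, serves both levels; reaction energies are differences between the separate, relaxed molecules of the two sides. The reaction energy of this step is -69.6 kcal/mol at B3LYP-D3(BJ)/def2-SVP, -68.9 kcal/mol at ωB97M-V/def2-TZVP: the reaction energy shifts by +0.7 kcal/mol. Within the class, over 137 counted steps, the shift has its median at +1.7 kcal/mol; +0.7 kcal/mol to +2.8 kcal/mol holds eight of ten; this step, one of those counted, lies at the lower end of that span. Given a further step of the class, its reaction energy at B3LYP-D3(BJ)/def2-SVP plus 1.7 kcal/mol stands for the one at ωB97M-V/def2-TZVP, give or take 1.1 kcal/mol, that span's farthest reach from its median; the margin is on the shift between the two levels alone, not on how accurate either level is. Worked on this step, -69.6 kcal/mol plus 1.7 kcal/mol makes -67.9 kcal/mol, against -68.9 kcal/mol at ωB97M-V/def2-TZVP, a gap of 1.0 kcal/mol, inside the margin.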